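Start with what the drawing puts on and beside the reacting atoms, and read it with me: `CC(=O)c1ccc(-c2ccc(-[c:9]3[n:8][s:6][c:2](=O)[o:1]3)o2)cc1>>CC(=O)c1ccc(-c2ccc([C:9]#[N+:8][S-:6])o2)cc1.O=[C:2]=[O:1]`. As drawn, from left to right, this step is a loss of carbon dioxide from a 1,3,4-oxathiazol-2-one to a nitrile sulfide.

What do you find on the left? One molecule, `CC(=O)c1ccc(-c2ccc(-[c:9]3[n:8][s:6][c:2](=O)[o:1]3)o2)cc1`. Its five-membered ring runs C9, N8, S6, C2, O1 and back to C9. What hangs on C9? A furan ring, joined through a carbon next to the furan oxygen. The other carbon next to that oxygen carries a benzene ring, and the benzene ring has an acetyl group at the para position. What hangs on C2? An unlabelled oxygen, drawn as a carbonyl oxygen. N8, S6 and O1 carry no substituent.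

And on the right? Two molecules. One is `CC(=O)c1ccc(-c2ccc([C:9]#[N+:8][S-:6])o2)cc1`: the furan ring now ends in a chain of three atoms, C9, N8 and S6, with a formal plus charge on N8 and a formal minus charge on S6. The other is `O=[C:2]=[O:1]`, made of C2, O1 and the unlabelled oxygen.

Which bonds are gone? C9-O1 breaks, and S6-C2 breaks. Which are new? You will find no pair of atoms joined on the right that was apart on the left. C2-O1 rises to a double bond, and C9-N8 is drawn as a triple bond on the product side. S6 ends up bonded to N8 alone.

The two levels differ in how the energy is computed, not in the structures: the geometries are those of B3LYP-D3(BJ)/def2-SVP; the comparison is of electronic energies in the gas phase; by reaction energy is meant the difference between the separate, relaxed molecules of the two sides. The reaction energy of this step is 13.2 kcal/mol at B3LYP-D3(BJ)/def2-SVP, 11.0 kcal/mol at B3LYP-D3(BJ)/def2-TZVP: the reaction energy shifts by -2.2 kcal/mol. Among the 261 steps counted for this class, the shift has a median of -2.9 kcal/mol, eight of ten from -3.2 kcal/mol to -2.2 kcal/mol; this step is among those counted and lies at the upper end of that span. With a further step of this class in hand, the reaction energy at B3LYP-D3(BJ)/def2-TZVP is estimated as the one at B3LYP-D3(BJ)/def2-SVP less 2.9 kcal/mol, give or take 0.7 kcal/mol (how far that span reaches from its median); the margin tells how well the one level can stand in for the other in this class, not how accurate either is. Worked on this step, 13.2 kcal/mol less 2.9 kcal/mol makes 10.3 kcal/mol, against 11.0 kcal/mol at B3LYP-D3(BJ)/def2-TZVP; the difference, 0.7 kcal/mol, is inside the margin. B3LYP-D3(BJ)/def2-TZVP puts this step's reaction energy too low: on the same geometries ωB97M-V/def2-TZVP gives +22.1 kcal/mol.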